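How far has this step come at its saddle point, and where does that stand among steps of its kind?

Let us start at the reactant end of the path, before any bond has started to change, and write the step down: `CO[C:7]1=[CH:2][C@@H:6]2[C:10](=O)[O:11][C@H:4]1[CH:9]=[C:3]2C(F)(F)F>>O=[C:10]=[O:11].CO[c:7]1[cH:4][cH:9][c:3](C(F)(F)F)[cH:6][cH:2]1`. The step drawn here, read from left to right, is a retro-Diels-Alder loss of carbon dioxide from the bicyclic adduct of a 2-pyrone and an alkyne.

Now read the reactant `CO[C:7]1=[CH:2][C@@H:6]2[C:10](=O)[O:11][C@H:4]1[CH:9]=[C:3]2C(F)(F)F` atom by atom. A carbocycle of six atoms runs C7, C2, C6, C3, C9, C4 and back to C7. It holds two drawn double bonds, C2-C7 and C3-C9. C6 and C4 are the two bridgeheads, and a second connection joins them through a bridge of two atoms: C6 carries the carbonyl carbon C10, C10 carries the oxygen O11, and O11 is bonded to C4. C10 also bears a doubly bonded oxygen, which makes this bridge a cyclic ester.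

Next, look at what surrounds the reacting atoms. Each bridgehead carries one hydrogen. A methoxy group stands on C7, a ring neighbour of C4, and a trifluoromethyl group stands on C3, a ring neighbour of C6. The other two ring neighbours, C9 beside C4 and C2 beside C6, each carry one hydrogen. The two bridgeheads therefore have different surroundings: C4 holds the oxygen end of the bridge and sits next to the methoxy-bearing carbon, while C6 holds the carbonyl end and sits next to the carbon with the trifluoromethyl group.

Now compare the two sides of the reaction. Two bonds break, C6-C10 and C4-O11, and none forms between atoms that were unconnected. The bridge leaves as a single molecule, `O=[C:10]=[O:11]`, in which O11-C10 rises to a double bond. The six ring carbons keep their sequence and come out as the benzene ring of `CO[c:7]1[cH:4][cH:9][c:3](C(F)(F)F)[cH:6][cH:2]1`, with the methoxy group still on C7 and the trifluoromethyl group still on C3. C6 and C4 each end up with one hydrogen and their two ring neighbours. C6-C3, C6-C2, C9-C4 and C4-C7, drawn single in the reactant, are now bonds of that benzene ring, and so are C2-C7 and C3-C9, drawn double in the reactant.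

What remains to ask is how much of C6-C10 and of C4-O11 has gone at the saddle point.

A bond's progress is the share made of its change in Wiberg bond order from end to end of the path; the energies, electronic, in the gas phase, at B3LYP-D3(BJ)/def2-SVP, count from the minimum at the reactant end of the path. 17.6 kcal/mol is the barrier, -52.7 kcal/mol the reaction energy. The saddle point has C6-C10 at 1.76 Å (bond order 0.64) and C4-O11 at 1.93 Å (bond order 0.45). At the saddle point the two breaking bonds have come 40% of their way on the mean; its class, 372 steps computed alike, has a median of 39%, with eight of ten from 36% to 41%: this step lies at the upper edge of that span, within a point of its end. Up to a reaction energy of -53.4 kcal/mol, their median, these steps make up the more downhill half, with saddle points at a median of 39%; the other half at 39%: within a point of each other: in this class the two halves do not part; this step is of the less downhill half. From class to class: of the 167 classes computed alike, the third whose median reaction energies are the most downhill (-107.9 kcal/mol to -35.0 kcal/mol) has its classes' saddle points at a median of 26%, the middle third 39%, the third at the uphill end (-7.8 kcal/mol to +38.4 kcal/mol) 51%; this step's class, at -53.4 kcal/mol, is of the first third; for related steps textbooks know this direction, the more downhill the earlier the saddle point, as the Hammond postulate. Over the steps of this step's class the bond in C6-C10's place is the further along at the saddle point in 0 of every 100, the one in C4-O11's place in 83; in 17 the two are level or no call can be made; in this step C4-O11 is the further along. In this step's class the bonds have come within 3 points of the class's median in eight of ten or more of the steps: so much to allow for on a next step of the class.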